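Bonds to make and bonds to step down, by atom label, in `CC(=O)Oc1ccc([C:8]#[N+:7][S-:4])cc1.CO[CH:3]=[CH2:2]>>CO[C@H:3]1[S:4][N:7]=[C:8](c2ccc(OC(C)=O)cc2)[CH2:2]1`.

The step drawn here, read from left to right, is a 1,3-dipolar cycloaddition of a nitrile sulfide to an alkene.

Two bonds form: C8-C2 and S4-C3. Nothing is drawn as breaking outright. C8-N7 drops from a triple to a double bond, and C2-C3 drops to a single bond.

The nitrile sulfide, `CC(=O)Oc1ccc([C:8]#[N+:7][S-:4])cc1`, has its reacting atoms in a row: C8, then N7, then S4. C8 is triple-bonded to N7, and N7 is singly bonded to S4. The formal charges are plus on N7 and minus on S4. C8 bears no hydrogen. Its one substituent is a benzene ring, and para to C8 on that ring stands an oxygen carrying an acetyl group, an acetate ester. That ester is drawn the same on both sides of the arrow.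

The other molecule, `[CH2:2]=[CH:3]OC`, is methyl vinyl ether. Its alkene carbons are C2, a methylene end with two hydrogens, and C3, which bears one hydrogen and the methoxy oxygen.

The pairing as drawn puts C8 on the methylene end C2 and S4 on the methoxy-bearing C3. In the product, `CO[C@@H:3]1[CH2:2][C:8](c2ccc(OC(C)=O)cc2)=[N:7][S:4]1`, the new feature is a five-membered ring of S4, N7, C8, C2 and C3, and the formal charges are gone. C2 is now a ring methylene. C3 now bears S4, the methoxy oxygen and one hydrogen, and it is a stereocentre, drawn with a defined configuration. C8 bears the aryl group and a double bond to N7.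

Gas phase, electronic energies, barriers from the separated molecules; the geometries come from B3LYP-D3(BJ)/def2-SVP.

This step's barrier reads 10.6 kcal/mol at M06-2X/def2-TZVP and 9.3 kcal/mol at ωB97M-V/def2-TZVP, a move by -1.3 kcal/mol.

In its class, 453 steps computed alike, the same change comes to -1.4 kcal/mol in the median and to between -2.0 kcal/mol and -0.9 kcal/mol in eight of ten: this step lies inside that span.

A next step of this class computed alike: its barrier at M06-2X/def2-TZVP plus the class's median, give or take 0.6 kcal/mol, is what to expect at ωB97M-V/def2-TZVP: it held in eight of ten or more of these steps.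

This step's own sum, 9.2 kcal/mol, misses its barrier at ωB97M-V/def2-TZVP by 0.1 kcal/mol: within the allowance.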